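`c1ccc([CH:2]=[N+:6]=[N-:5])cc1.COCC[C:4]#[CH:9]`

As drawn, C2 of the diazo compound carries a phenyl group and one hydrogen and is bonded to N6, with N5 at the end of the chain, while C4 of the alkyne carries a methoxyethyl chain and C9 carries a hydrogen: `c1ccc([CH:2]=[N+:6]=[N-:5])cc1.COCC[C:4]#[CH:9]>>COCC[C:4]1=[CH:9][N:5]=[N:6][C@@H:2]1c1ccccc1`. The step drawn here, read from left to right, is a 1,3-dipolar cycloaddition of a diazo compound to an alkyne. Two bonds form, C2-C4 and N5-C9, and a five-membered ring closes. The ring holds C2 with its phenyl group beside C4 with its chain, and N5 beside C9 with its hydrogen. C2-N6 drops to a single bond, and the triple bond C4-C9 becomes a double bond.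

From these structures the forecaster reasoned that the phenyl group on C2 would stabilise the dipole by conjugation and make it somewhat less reactive. It expected no strong activation from the alkyne, with only a saturated chain bearing an ether on C4. The forecaster concluded that the barrier should lie somewhat above that of an electron-poor alkyne. On the energy of the whole step, the forecaster expected two new sigma bonds and a closed ring to outweigh the lost pi bond of the alkyne and the lost dipolar character of the diazo unit. It expected a conjugated ring to add to the gain, and the lost conjugation between phenyl group and dipole should count slightly against it. The forecaster concluded that the reaction should run downhill.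

For the energies that now come, unless something else is named, barriers are counted from the separated molecules and given in electronic energy, in the gas phase, at ωB97M-V/def2-TZVP//B3LYP-D3(BJ)/def2-SVP. The calculation finds a barrier of 18.4 kcal/mol at ωB97M-V/def2-TZVP//B3LYP-D3(BJ)/def2-SVP in the gas phase, in electronic energy, above the separated molecules. The blind forecast of 21.0 kcal/mol for the barrier in electronic energy above the separated molecules at ωB97M-V/def2-TZVP//B3LYP-D3(BJ)/def2-SVP in the gas phase lies 2.6 kcal/mol over the calculated value.

Zero-point vibration enters next, and the saddle point stands at a barrier of 19.5 kcal/mol at ωB97M-V/def2-TZVP//B3LYP-D3(BJ)/def2-SVP in the gas phase, in electronic energy with zero-point energy, above the separated molecules. Going from electronic energy to enthalpy at B3LYP-D3(BJ)/def2-SVP in the gas phase moves the barrier, counted from the separated molecules, by 0.6 kcal/mol: the two values count as about the same. The next kind of energy brings in the thermal terms in full: going from electronic energy to free energy (harmonic, 1 atm) at B3LYP-D3(BJ)/def2-SVP in the gas phase raises the barrier, counted from the separated molecules, by 13.8 kcal/mol. This leaves a barrier of 32.2 kcal/mol at ωB97M-V/def2-TZVP//B3LYP-D3(BJ)/def2-SVP in the gas phase, in free energy (harmonic, 1 atm), above the separated molecules.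

The treatment of low modes after Grimme gives each vibration an entropy between that of a harmonic oscillator and that of a free rotor, the softer the vibration, the closer to the rotor, while zero-point energy and enthalpy stay harmonic. That treatment yields a barrier of 33.5 kcal/mol at ωB97M-V/def2-TZVP//B3LYP-D3(BJ)/def2-SVP in the gas phase, in free energy (low modes after Grimme, 1 atm), above the separated molecules. A change of standard state completes the series, with a barrier of 31.6 kcal/mol at ωB97M-V/def2-TZVP//B3LYP-D3(BJ)/def2-SVP in the gas phase, in free energy (low modes after Grimme, 1 M), above the separated molecules.

What remains is where the step leads. The step shows a reaction energy of -41.4 kcal/mol at B3LYP-D3(BJ)/def2-SVP in the gas phase, in electronic energy, between the minima at the two ends of the path. It also shows a reaction energy of -46.3 kcal/mol at ωB97M-V/def2-TZVP//B3LYP-D3(BJ)/def2-SVP in the gas phase, in electronic energy, between the minima at the two ends of the path. The calculation adds a reaction energy of -54.0 kcal/mol at ωB97M-V/def2-TZVP//B3LYP-D3(BJ)/def2-SVP in the gas phase, in electronic energy, between the separate, relaxed molecules of the two sides. The blind forecast of -45.0 kcal/mol for the reaction energy in electronic energy between the separate, relaxed molecules of the two sides at ωB97M-V/def2-TZVP//B3LYP-D3(BJ)/def2-SVP in the gas phase lies 9.0 kcal/mol over the calculated value.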